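A: Every bond stays in place across this step, and the first and last drawings are alike. `[c:9]12[c:6]([n:3]ccc2cc(Nc2n[nH]c3cccnc32)c[cH:8]1)-[c:1]1[cH:4]c(C(F)(F)F)n[n:2]1[CH3:7]`

B: The moving part is C1-C6, the link from the five-membered ring with its two adjacent nitrogens to the fused pair of six-membered rings. The motion is a turn around the bond linking two aromatic rings, through the plane.

A: Which atoms stand guard around that link?

B: Of the four atoms beside the axis, C4 bears a hydrogen, N2 bears a methyl group, N3 is bare and C9 belongs to a fused ring.

A: Who supplied the figures we are about to use?

B: The source of the energies and structures is the neural network potential OrbMol v2.

A: And which way does the turn go?

B: At the top of the barrier N2 faces N3 and C4 faces C9.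

A: The forecaster saw only the drawing and judged this the easier of the two passages, as the opposite one drove the methyl group into H8. Here the methyl group met only the lone pair of N3, and the forecaster weighed some repulsion there against a weak attraction from its hydrogens. The main cost, in this thinking, lay in the contact of H4 with H8, with the methyl group second. The five-membered ring seemed to help, its outer angles splaying H4 and the methyl group away from their partners. The forecaster also counted on regained conjugation between the electron-rich five-membered ring and the electron-poor pyridine part to pay back some of the strain, and set the trifluoromethyl group and the distant bicycle aside as too remote. The forecast was a clearly twisted minimum, held there by H8 and the methyl group together, and a modest crossing.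

B: What did the calculation give for the turn?

A: The twist about C1-C6 runs from about 45° in the starting form to 0° at the top of the barrier and to about 45° in the final form. For the twist at the start the forecast came to 51°, about 6° too wide. The torsion N2-C1-C6-C9 measures 180° at the top of the barrier.

B: How does the link itself respond, and the angle at C6?

A: C1-C6 comes to 1.49 Å at the top of the barrier, against 1.48 Å in the starting form and 1.48 Å in the final form. At the top of the barrier the angle C1-C6-C9 comes to 125°; it is 121° in the starting form and 121° in the final form.

B: And the contacts?

A: At the top of the barrier, where N2 meets N3, H7···N3 is down to 2.54 Å. Where C4 passes C9, H4···H8 closes to 1.74 Å at the top of the barrier.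

B: What about the energy?

A: Barriers count from the starting form, in gas-phase electronic energy. The path crosses a saddle point 5.4 kcal/mol above the start. One starting conformer underlies the barrier. For the barrier the guess was 4.0 kcal/mol, 1.4 kcal/mol too low.

B: What was the model taught on?

A: The potential mimics ωB97M-V with def2-TZVPD.

B: Where does the step finish?

A: The end lies at 0.1 kcal/mol against the start, which counts as level.

B: And the other passage?

A: The passage with N2 facing C9 was not computed.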